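Look at what sits on the reacting carbons in this step: `N#CC/[CH:6]=[CH:8]/[CH:4]=[CH:3]/COC[CH:2]=[CH2:9]>>N#CC[C@H:6]1[CH2:9][C@H:2]2COC[C@H:3]2[CH:4]=[CH:8]1`. C6 carries a cyanomethyl group. C3 carries a methylene group that runs through the ether oxygen and a second methylene group to C2, and C9 is a bare methylene end. The two inner carbons, C8 and C4, carry only hydrogen. You can see that the double bonds C8-C6 and C3-C4 are conjugated, while C2-C9 is the terminal double bond at the far end of the chain.

What has to change? C3-C2 and C6-C9 form, and the product as drawn has a five-membered ring holding the ether oxygen, fused to a six-membered ring. C8-C6, C3-C4 and C2-C9 drop to single bonds, and C4-C8 rises to a double bond. The step drawn here, read from left to right, is an intramolecular Diels-Alder reaction.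

What would you foresee from these structures alone? The forecaster reasoned that the short ether link would hold C3 and C2 close from the outset, so C3-C2 should change ahead of C6-C9. The forecaster thought that the cyanomethyl group and the plain vinyl end would bring no strong activation, and it expected the barrier to reflect that. The forecaster concluded that the transition state would be central, and it expected the path to run in one stage.

Now walk along the path with me. What follows is electronic energy at B3LYP-D3(BJ)/def2-SVP in the gas phase, with each barrier counted from the minimum at the reactant end of the path, wherever nothing else is named. The bond orders are of Wiberg's kind, in the IAO basis. Keep your eye on C3 and C2, and on C6 and C9. Once 2% of the stretch of the path in which the bonds change lies behind, the electronic energy at B3LYP-D3(BJ)/def2-SVP in the gas phase has come to 8.4 kcal/mol above the minimum at the reactant end of the path; C3-C2 measures 2.68 Å (bond order 0.05), C6-C9 measures 2.70 Å (0.06).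

Where does the transition state lie? The transition state comes at 45% of the stretch of the path in which the bonds change. Go back to the same two pairs of carbons, C3 with C2 and C6 with C9. Once 45% of the stretch of the path in which the bonds change lies behind, the electronic energy at B3LYP-D3(BJ)/def2-SVP in the gas phase has come to 17.2 kcal/mol above the minimum at the reactant end of the path; C3-C2 measures 2.28 Å (bond order 0.32), C6-C9 measures 2.23 Å (0.37).

How high is the barrier? The calculation gives a 22.2 kcal/mol barrier at ωB97M-V/def2-TZVP//B3LYP-D3(BJ)/def2-SVP in the gas phase, in electronic energy, above the minimum at the reactant end of the path. Beside it stands a 17.2 kcal/mol barrier at B3LYP-D3(BJ)/def2-SVP in the gas phase, in electronic energy, above the minimum at the reactant end of the path. The blind forecast of 26.0 kcal/mol for the barrier in electronic energy above the minimum at the reactant end of the path at B3LYP-D3(BJ)/def2-SVP in the gas phase lies 8.8 kcal/mol over the calculated value. As for the position of the saddle point, the blind forecast that the transition state would be central does not hold: the two forming bonds have made 34% of their change in bond order at the transition state, on average: by that measure (under 40% early, over 60% late) it is early; where it lies on the way, in per cent of the stretch, is another measure.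

Do C3-C2 and C6-C9 change together, or one after the other? The blind forecast that C3-C2 would change before C6-C9 along the path stays open: the calculation does not settle it. C3-C2 reaches half of its change at 56% of the stretch of the path in which the bonds change, and C6-C9 reaches half of its change at 53% of that stretch. The blind forecast that the path would run in one stage holds: the path runs in one stage.

The path goes on beyond the point at 45% of the stretch of the path in which the bonds change: the energy there is still 57.1 kcal/mol above the minimum at the product end of the path. The whole step comes to a reaction energy of -39.9 kcal/mol at B3LYP-D3(BJ)/def2-SVP in the gas phase, in electronic energy, between the minima at the two ends of the path.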